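The groups on and next to the reacting atoms can be read straight off the drawing: `Fc1cc(F)cc([CH2:6][OH:3])c1.C/[CH:4]=[N:7]/C>>Fc1cc(F)cc([CH:6]=[O:3])c1.C[CH2:4][NH:7]C`. The step drawn here, read from left to right, is an uncatalysed transfer of two hydrogens from an alcohol to an imine.

The alcohol is `[OH:3][CH2:6]c1cc(F)cc(F)c1`. Its reacting carbon C6 is a methylene carbon that carries the hydroxyl oxygen O3, the hydrogen H6, a second hydrogen and a benzene ring. O3 carries the hydrogen H3. The ring is a six-membered carbon ring with two fluorine atoms, each meta to the ring carbon that bears C6. Neither fluorine is bonded to a reacting atom.

The imine is `C/[CH:4]=[N:7]/C`. A double bond joins its carbon C4 to its nitrogen N7. C4 carries a methyl group and one hydrogen, and N7 carries a methyl group and no hydrogen. Those two methyl groups are the only carbon groups on this molecule, and each sits directly on a reacting atom.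

Two bonds break, and both belong to the alcohol: H6-C6 and O3-H3. Two bonds form, and both belong to the imine: H6-C4 and H3-N7. The hydrogen taken from carbon C6 therefore ends up on carbon C4, and the hydrogen taken from oxygen O3 ends up on nitrogen N7. Between the heavy atoms, C6-O3 rises to a double bond and C4-N7 drops to a single bond. The ring, its two carbon-fluorine bonds and both methyl groups stay as drawn.

The new bonds give the aldehyde `[O:3]=[CH:6]c1cc(F)cc(F)c1`, whose C6 now bears a double bond to O3, one hydrogen and the ring, and the amine `C[CH2:4][NH:7]C`, whose C4 now bears two hydrogens and whose N7 now bears the former H3.

Counted from the separated molecules; in this class two molecules meet at the saddle point; all at B3LYP-D3(BJ)/def2-SVP, geometries and harmonic frequencies too, as ideal gases at 298.15 K and 1 atm each. A Gibbs free energy of activation adds to the electronic barrier the changes in zero-point energy, thermal enthalpy and, times minus the temperature, entropy. In electronic energy 16.0 kcal/mol, in free energy 26.5 kcal/mol: this reaction's correction comes to +10.5 kcal/mol. The entropy term alone comes to +12.8 kcal/mol: at the saddle point two molecules move as one unit, and free motion has turned into vibration. 76 reactions counted for the class: a median correction of +10.6 kcal/mol, four in five between +10.0 kcal/mol and +12.3 kcal/mol; here it lies inside that range. What to try on a further reaction of the class: add 10.6 kcal/mol, allow a margin of 1.7 kcal/mol; at least four cases in five stayed inside that. Here: 26.6 kcal/mol by the sum, 26.5 kcal/mol by the calculation: 0.1 kcal/mol apart, inside the margin.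

How often such an estimate holds was counted on some computed cases of the class; for further cases it may hold less often.

With the geometries unchanged, a better level, ωB97M-V/def2-TZVP, gives this step an electronic barrier of 26.3 kcal/mol.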